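Put one fluorine in place of the last hydrogen of a difluoromethyl group, on a carbon that takes no part in the new ring: what of that reaches the transition state?

The difluoromethyl member, as drawn, is `Br[C:2]#[N+:4][O-:5].C/[N:8]=[CH:1]/CC(F)F>>C[N:8]1[C:2](Br)=[N:4][O:5][C@H:1]1CC(F)F`. The two reactants are the nitrile oxide `[O-:5][N+:4]#[C:2]Br` and the imine `C/[N:8]=[CH:1]/CC(F)F`. C2-N8 and O5-C1 are the new bonds, they close a ring of five atoms, C2-N4 drops to a double bond, and N8-C1 drops to a single bond. The trifluoromethyl member swaps `C/[N:8]=[CH:1]/CC(F)F` for `C/[N:8]=[CH:1]/CC(F)(F)F` and changes nothing else. The fluorinated group stands on the methylene carbon joined to C1. It sits on no atom that gains a bond and next to none: the methylene carbon lies between it and C1.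

What has to be known? Does the barrier respond to a change at that distance? Does any response show at O5-C1, whose carbon carries the chain, or at C2-N8 on the other side of the ring? Does the end of the step differ?

The barrier needs its terms stated: energies are given in electronic energy at ωB97M-V/def2-TZVP//B3LYP-D3(BJ)/def2-SVP in the gas phase and a barrier is counted from the separated molecules, unless something else is named. For this pair, from the trifluoromethyl member to the difluoromethyl member the barrier in electronic energy above the separated molecules at ωB97M-V/def2-TZVP//B3LYP-D3(BJ)/def2-SVP in the gas phase goes down by 1.3 kcal/mol, from 9.1 kcal/mol to 7.8 kcal/mol. How does the same comparison look at the level of the geometries? The barrier in electronic energy above the separated molecules at B3LYP-D3(BJ)/def2-SVP in the gas phase for the trifluoromethyl member, 4.6 kcal/mol, is higher than that for the difluoromethyl member, 2.6 kcal/mol.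

A barrier is one number for a whole structure, and it leaves open where the two structures part. The transition states have to be read atom by atom. For that reading, by bond order is meant the Wiberg bond order in the IAO basis, by charge the IAO charge, at B3LYP-D3(BJ)/def2-SVP. Where on the path do the two stand? The transition state is early in both members.

Start with the bond at the carbon that carries the chain. O5-C1 at the transition state of the trifluoromethyl member, 2.52 Å, is shorter than that bond at the transition state of the difluoromethyl member, 2.60 Å. What of the other new bond, and of the charges on the reacting atoms? The two members are about the same in the C2-N8 distance, the charge on C2, the charge on O5, the charge on N8 and the charge on C1, all at the transition state. And how does each step end? The reaction energy in electronic energy between the separate, relaxed molecules of the two sides at ωB97M-V/def2-TZVP//B3LYP-D3(BJ)/def2-SVP in the gas phase for the trifluoromethyl member, -51.7 kcal/mol, and that for the difluoromethyl member, -52.7 kcal/mol, are about the same.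

And the O5-C1 distance at the transition state, beside the barrier?

In this pair the lower barrier in electronic energy above the separated molecules at ωB97M-V/def2-TZVP//B3LYP-D3(BJ)/def2-SVP in the gas phase goes with the longer O5-C1 distance at the transition state.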